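The bond that turns joins a carbonyl carbon to an amide nitrogen carrying a hydrogen and an aromatic ring. Molecule A, `Cc1cc(C(=O)c2ccc(Cl)cc2)[cH:8][c:5]([C:3](=[O:6])[NH:7][c:4]2c(C(F)(F)F)cc(Br)c[cH:2]2)c1O`, holds this unit as C3-N7, with O6 on C3 and with H7 and C4 on N7. Molecule B, `C[C@@H:15](CSc1sc(-c2ccncc2)n[n:12]1)[C:9]([NH:10][c:13]1c(Cl)cccc1Cl)=[O:14]`, holds it as C9-N10, with O14 on C9 and with H10 and C13 on N10. In each the step is a rotation about the carbon-nitrogen bond in an N-aryl amide. The unit itself is alike in both, and the difference at the axis begins with the carbonyl carbon: C3 is bonded to C5 of an aromatic ring with a hydroxyl group beside C5, whereas C9 is bonded to the saturated C15, which bears a methyl group and a chain running through sulfur to a ring containing N12. The energies and coordinates were computed with the neural network potential OrbMol v2. On the nitrogen side, the ring at C4 has a trifluoromethyl group on the carbon beside it and hydrogen on C2, while the ring at C13 has chlorine on both flanking carbons. Farther out, the ring at C5 carries a methyl group and a ketone leading to a chlorophenyl ring, bromine sits opposite C4, and the ring holding N12 bears a pyridine ring. The molecules differ in more than the groups beside the axis. In the form it leaves C4 of molecule A stands on the side of O6, and in the form it reaches H7 does. At the transition state C4 and H7 of molecule A straddle the carbonyl plane and lean away from O6. The torsion O6-C3-N7-H7 of molecule A reads 107° at the saddle, against about 180° in the form it leaves and about 10° in the form it reaches. The torsion O6-C3-N7-C4 of molecule A moves from about 10° through -107° at the saddle to about -145°. What happens to the axis itself at the top of the path? C3-N7 of molecule A reads 1.44 Å at the transition state, against 1.36 Å in the form it leaves and 1.37 Å in the form it reaches. At the saddle point C3-O6 of molecule A comes to 1.22 Å; it is 1.23 Å in the form it leaves and 1.23 Å in the form it reaches. And what does the nitrogen do as the turn proceeds? In the form it leaves the sum of the three bond angles at N7 of molecule A is 359°, at the transition state about 350°, in the form it reaches 356°. A turn about N7-C4 of molecule A comes with the motion: the tilt about N7-C4, counted from flat, of molecule A moves from about 35° through about 30° at the saddle point to about 35°. The tilt about C5-C3, counted from flat, of molecule A reads about 0° at the saddle point, against about 15° in the form it leaves and about 25° in the form it reaches. OrbMol v2 was fitted to ωB97M-V in def2-TZVPD. The energies along this path come next. Energies are gas-phase electronic energy, counted from the first minimum. The motion climbs a 9.5 kcal/mol barrier for molecule A. One starting conformer of each molecule was followed. End minus start of molecule A is 0.7 kcal/mol, too little to call one the lower. The chain from C15 gives the second case a feature of its own, a ring nitrogen that can be tracked against the amide hydrogen. In the form it leaves C13 of molecule B stands on the side of O14, and in the form it reaches H10 does. At the transition state C9-N10 of molecule B comes to 1.45 Å; it is 1.37 Å in the form it leaves and 1.37 Å in the form it reaches. How far does N12 stand from the amide hydrogen along the path? The distance H10···N12 of molecule B goes from 2.2 Å in the form it leaves to 6.0 Å in the transition state and to 5.1 Å in the form it reaches. The group joined through C15-C9 of molecule B turns as well, and N10-C13 of molecule B turns as well on the way. The path here crosses a barrier of 16.6 kcal/mol for molecule B. The second minimum of molecule B sits 1.4 kcal/mol above the first. Each molecule has a single computed transition state here, and more may exist. Set side by side, the figures compare these computed paths alone. Molecule A passes over a barrier 7.1 kcal/mol lower than that of molecule B.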